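`COC(=O)[C:2](C#N)=[N+:7]=[N-:6].CC(=O)O[CH:5]=[CH2:9]>>COC(=O)[C@@:2]1(C#N)[N:7]=[N:6][CH2:9][C@@H:5]1OC(C)=O` On the way to the transition state, is it the central nitrogen of the diazo group whose charge changes most?

As drawn, a diazo compound whose diazo carbon also bears a methyl ester group and a cyano group meets vinyl acetate, `COC(=O)[C:2](C#N)=[N+:7]=[N-:6]` and `CC(=O)O[CH:5]=[CH2:9]`. Two bonds form, C2-C5 and N6-C9, and a ring of five atoms with a nitrogen-nitrogen double bond is closed in `COC(=O)[C@@:2]1(C#N)[N:7]=[N:6][CH2:9][C@@H:5]1OC(C)=O`. In the calculation, where the path begins, the two partners lie side by side in one complex.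

Atom by atom, the IAO charge, at B3LYP-D3(BJ)/def2-SVP, in e at the reactant end of the path, then at the transition state, then at the product end: C2 -0.15, -0.09, -0.01; N7 0.27, 0.10, -0.10; N6 0.00, -0.01, -0.06; C5 0.05, 0.07, 0.07; C9 -0.34, -0.30, -0.18. N7 is the central nitrogen of the diazo group, drawn with a formal positive charge between the diazo carbon and the terminal nitrogen, and on the way to the transition state N7 has become more negative by 0.17 e: the largest such shift among the labelled atoms.

Again reactant end, transition state, product end of the path: the Wiberg orders (IAO basis, at B3LYP-D3(BJ)/def2-SVP) of the bonds that change: C2-C5 0.00, 0.31, 0.94; N6-C9 0.00, 0.46, 1.00; C2-N7 1.27, 1.12, 0.89; C5-C9 1.91, 1.44, 0.98; N7-N6 2.48, 2.26, 2.00. The synchronicity at the transition state is 0.83: it is counted only over the bonds that form or break (C2-C5 and N6-C9), not over those that only change their order, and 1 would mean that all of them have gone through the same share of their change in bond order. N6-C9 joins the terminal nitrogen of the diazo group to the methylene end of vinyl acetate, and C2-C5 joins the diazo carbon to the alkene carbon that bears the acetoxy group; in the mode that belongs to the single imaginary frequency of 448i cm-1 at the transition state, N6-C9 and C2-C5 share the stretching of the two forming bonds about evenly: 50% and 50%. Reactant end of the path, transition state, product end: in that order, the sum of the Wiberg orders of the changing bonds that end at one atom: N7 (C2-N7 and N7-N6): 3.75, 3.38, 2.89, the transition state's neither the lowest nor the highest of the three by as much as 0.10. For the approach of the diazo group to the vinyl group through the transition state in which the carbonyl group of the methyl ester is s-cis to the C2-N7 bond, and whose reacting atoms form a ring of five atoms, the computed result is a barrier of 19.0 kcal/mol in electronic energy above the separated molecules at ωB97M-V/def2-TZVP//B3LYP-D3(BJ)/def2-SVP in the gas phase.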